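In `C[CH:3]=[N+:4]=[N-:5].O=[N+]([O-])c1ccc([C:1](c2ccccc2)=[S:2])cc1>>C[C@@H:3]1[N:4]=[N:5][C@:1](c2ccccc2)(c2ccc([N+](=O)[O-])cc2)[S:2]1` two bonds have to form, C3-S2 and N5-C1. Of the bonds already present, C3-N4 drops to a single bond. S2-C1 also drops to a single bond. N4-N5 is drawn double on both sides. As drawn, from left to right, this step is a 1,3-dipolar cycloaddition of a diazo compound to a thiocarbonyl group. The other way round in which these two partners could join is not computed here, so this calculation says nothing on which way round is preferred.

Which groups sit on the reacting atoms? Partner A is `C[CH:3]=[N+:4]=[N-:5]`, which bears C3, N4 and N5, and partner B is `O=[N+]([O-])c1ccc([C:1](=[S:2])c2ccccc2)cc1`, which bears C1 and S2. C3 carries a methyl group and one hydrogen. C1 carries a phenyl ring and a second phenyl ring with a nitro group para to C1.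

Does the path to the new ring pass through an intermediate, or does it run as one passage? The path has a single stage.

What do the two forming bonds look like at the saddle point? The optimised structure has C3-S2 at 2.37 Å and N5-C1 at 2.37 Å at the transition state. For comparison, the path ends with C3-S2 at 1.85 Å at the product end of the path and N5-C1 at 1.51 Å.

How far has each bond come in terms of electrons shared? Here bond orders are Wiberg bond orders in the IAO basis and charges are IAO charges, at B3LYP-D3(BJ)/def2-SVP. The bond order of N5-C1 at the transition state, 0.25, is smaller than that of C3-S2, 0.38. C3-S2 has made 39% of its change in bond order at the transition state, and N5-C1 has made 25% of its change in bond order. Taking the pair as one, the two forming bonds have made 32% of their change in bond order on average. The three older bonds of the reacting atoms stand at a bond order of 1.28 for C3-N4, a bond order of 1.45 for S2-C1 and a bond order of 2.30 for N4-N5.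

Where between the two ends does this point lie? The transition state is early.

Which partner gives electrons to which? The frontier orbitals offer two pairings. The gap from the HOMO of partner A to the LUMO of partner B at B3LYP-D3(BJ)/def2-SVP, 2.4 eV, is smaller than the gap from the HOMO of partner B to the LUMO of partner A at B3LYP-D3(BJ)/def2-SVP, 5.1 eV.

What does it cost to bend each partner into its shape at the saddle point? Energies now enter the argument. Unless something else is named, an energy here is an electronic energy at ωB97M-V/def2-TZVP on geometries from B3LYP-D3(BJ)/def2-SVP in the gas phase, and a barrier is counted from the complex of the two partners. The electronic distortion energy of partner A at B3LYP-D3(BJ)/def2-SVP in the gas phase, 13.6 kcal/mol, is larger than that of partner B, 3.2 kcal/mol. Set against this cost, the calculation finds an electronic interaction energy of -19.8 kcal/mol between the two distorted partners at the transition state at B3LYP-D3(BJ)/def2-SVP in the gas phase.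

How high is the climb from the complex? The answer is a barrier in electronic energy above the complex of the two partners at ωB97M-V/def2-TZVP//B3LYP-D3(BJ)/def2-SVP in the gas phase that comes to 6.0 kcal/mol.

And where does the step end, once the ring has closed? It ends with a reaction energy of -28.0 kcal/mol in electronic energy between the minima at the two ends of the path at ωB97M-V/def2-TZVP//B3LYP-D3(BJ)/def2-SVP in the gas phase.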